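The bonds we have to make and break in `CC[C:7](=[O:1])/[C:5](Br)=[C:6](/C)[O:9][SiH:3](C)C>>CC/[C:7]([O:1][SiH:3](C)C)=[C:5](\Br)[C:6](C)=[O:9]` are these: O1-Si3 forms and O9-Si3 breaks. Let us read the drawing slowly. On the left, the silicon, with its hydrogen and two methyl groups, is bonded to O9, and O9 is bonded to C6, which carries a methyl group. C6 is doubly bonded to C5, the carbon that bears the bromine, and C5 is joined to C7, which carries the ethyl group and is doubly bonded to O1. On the right, the silicon is bonded to O1. The drawing also has C7-C5 rise to a double bond and C6-O9 rise to a double bond, while O1-C7 drops to a single bond and C5-C6 drops to a single bond.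

As drawn, from left to right, this step is a 1,5-shift of a silyl group between the two oxygens of a silyl enol ether of a 1,3-dicarbonyl compound.

We found the saddle point and the minima on both sides by optimising at B3LYP-D3(BJ)/def2-SVP, and every other level is a single point on those geometries. So we have two questions for the board. How high is the barrier at each level? And what reaction energy does each level give?

Energies are given in electronic energy at B3LYP-D3(BJ)/def2-SVP in the gas phase, unless something else is named, and a barrier is counted from the reactant at its lowest located minimum.

We begin with the geometry's own level, where the calculation has a barrier in electronic energy above the reactant at its lowest located minimum at B3LYP-D3(BJ)/def2-SVP in the gas phase that comes to 6.4 kcal/mol. The first single point brings a barrier in electronic energy above the reactant at its lowest located minimum at B3LYP/def2-SVP//B3LYP-D3(BJ)/def2-SVP in the gas phase that comes to 6.8 kcal/mol. Changing the basis set of our starting level brings a barrier in electronic energy above the reactant at its lowest located minimum at B3LYP-D3(BJ)/6-31G(d)//B3LYP-D3(BJ)/def2-SVP in the gas phase that comes to 5.9 kcal/mol. Now we turn to a second functional, on the basis set of our starting level, and write down a barrier in electronic energy above the reactant at its lowest located minimum at ωB97X-D/def2-SVP//B3LYP-D3(BJ)/def2-SVP in the gas phase that comes to 6.6 kcal/mol. Changing only the basis set of that level brings a barrier in electronic energy above the reactant at its lowest located minimum at ωB97X-D/def2-TZVP//B3LYP-D3(BJ)/def2-SVP in the gas phase that comes to 7.4 kcal/mol. A third functional closes the column with a barrier in electronic energy above the reactant at its lowest located minimum at M06-2X/def2-TZVP//B3LYP-D3(BJ)/def2-SVP in the gas phase that comes to 8.1 kcal/mol.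

Now the two sides of the step, taken in the same order. We begin again at the geometry's own level, with a 0.0 kcal/mol reaction energy in electronic energy between the separate, relaxed molecules of the two sides at B3LYP-D3(BJ)/def2-SVP in the gas phase. Beside it we write a 0.9 kcal/mol reaction energy in electronic energy between the separate, relaxed molecules of the two sides at B3LYP/def2-SVP//B3LYP-D3(BJ)/def2-SVP in the gas phase and a -0.2 kcal/mol reaction energy in electronic energy between the separate, relaxed molecules of the two sides at B3LYP-D3(BJ)/6-31G(d)//B3LYP-D3(BJ)/def2-SVP in the gas phase. The two levels of the second functional contribute a 0.2 kcal/mol reaction energy in electronic energy between the separate, relaxed molecules of the two sides at ωB97X-D/def2-SVP//B3LYP-D3(BJ)/def2-SVP in the gas phase and a -0.3 kcal/mol reaction energy in electronic energy between the separate, relaxed molecules of the two sides at ωB97X-D/def2-TZVP//B3LYP-D3(BJ)/def2-SVP in the gas phase. The third functional contributes a 0.1 kcal/mol reaction energy in electronic energy between the separate, relaxed molecules of the two sides at M06-2X/def2-TZVP//B3LYP-D3(BJ)/def2-SVP in the gas phase.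

What does each level do to the barrier of this one saddle point? We go down the board once more. For the first single point, set against B3LYP-D3(BJ)/def2-SVP, B3LYP/def2-SVP//B3LYP-D3(BJ)/def2-SVP moves the barrier, counted from the reactant at its lowest located minimum, by 0.4 kcal/mol, which counts as about the same, both in electronic energy in the gas phase. For the change of basis set, set against B3LYP-D3(BJ)/def2-SVP, B3LYP-D3(BJ)/6-31G(d)//B3LYP-D3(BJ)/def2-SVP moves the barrier, counted from the reactant at its lowest located minimum, by 0.5 kcal/mol, which counts as about the same, both in electronic energy in the gas phase. For the second functional, set against B3LYP-D3(BJ)/def2-SVP, ωB97X-D/def2-SVP//B3LYP-D3(BJ)/def2-SVP moves the barrier, counted from the reactant at its lowest located minimum, by 0.2 kcal/mol, which counts as about the same, both in electronic energy in the gas phase. And for the third functional, set against B3LYP-D3(BJ)/def2-SVP, M06-2X/def2-TZVP//B3LYP-D3(BJ)/def2-SVP raises the barrier, counted from the reactant at its lowest located minimum, by 1.7 kcal/mol, both in electronic energy in the gas phase.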